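Put yourself in the forecaster's seat. What could it see? It had the structures, the bonds that change, the level, the medium and what was asked; it saw no number of the calculation. Here is the step as drawn: `N1(CC[C@H](C(C)(C)C1)C[N:4](Cc1ccc2c(c(O)ccc2)n1)CCC[CH2:6][Br:3])CC=C>>C(=C)CN1CC(C)(C)[C@@H](CC1)C[N+:4]1([CH2:6]CCC1)Cc1ccc2cccc(O)c2n1.[Br-:3]`. In kind, the step is a cyclisation in which an amine expels bromide from its own chain. You can read the drawing for yourself. N4 carries a chain of four carbons, and C6 is the terminal carbon of that chain and bears Br3. N4-C6 forms and C6-Br3 breaks. In the product the new ring has five members, the ring nitrogen carries a formal positive charge, and bromide stands apart as an anion.

What would you reason from that? The forecaster reasoned that N4 should attack C6 from behind the carbon-bromine bond. The forecaster expected the tether to bend the angle at C6 somewhat and to add to the barrier. The forecaster argued that two neutral groups would become an ion pair in the gas phase. It was thought that only their mutual attraction and the polarisable framework would support the charges. The forecaster inferred that this charge separation would weigh on the barrier. The forecaster pictured C6-Br3 well stretched at the transition state. The forecaster reasoned that the ring would hold the nitrogen close, and that this should leave N4-C6 fairly advanced.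

Now to the calculation. OrbMol v2 (a neural network potential) gave the energies and coordinates. Barriers start from the minimum on the reactant side, as gas-phase free energy (1 atm, 298 K, low modes after Grimme).

How high is the barrier, then? The calculation arrives at a 31.0 kcal/mol barrier. The blind guess of 24.5 kcal/mol for the barrier lies 6.5 kcal/mol under the calculated value. And the balance of the whole step? This step carries an 11.6 kcal/mol reaction energy, between the path's two minima, with the products together as an ion pair. The path began from a single initial conformer.

Next, look at the two changing bonds at the saddle point. The bond orders are Wiberg values, by GFN2-xTB. The optimised structure there has a bond order of 0.31 for N4-C6 at the transition state beside a bond order of 0.57 for C6-Br3.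

What about the lengths? Take the bond that breaks. The reactant has a C6-Br3 separation of 1.95 Å at the path's start, and the saddle point shows C6-Br3 at 2.47 Å at the saddle point. The forecast of 2.55 Å for C6-Br3 is 0.08 Å longer than the calculated value.

Turn now to the bond that forms. The product has N4-C6 at 1.51 Å at the end of the path, and the saddle point shows N4-C6 of length 2.05 Å in the transition state. The forecast of 2.08 Å for N4-C6 is 0.03 Å longer than the calculated value. The potential approximates ωB97M-V/def2-TZVPD. The uphill reaction energy belongs to the gas phase. A polar solvent stabilises the ammonium and bromide ions, and there such a ring closure runs downhill.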